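Note to self on `C=[C:3]=[C:6](C)[C:2]1(C)C=[CH:8]1>>C=[C:3]1[C:6](C)=[C:2](C)C=[CH:8]1`. Start from what is drawn. In `C=[C:3]=[C:6](C)[C:2]1(C)C=[CH:8]1`, C2 is the saturated carbon of a three-membered ring; it carries a methyl group and is bonded to C6. C6 has its own methyl group and is one end of an allene, with C3 as the central allene carbon and a terminal methylene beyond it. C8 is one of the two alkene carbons of the small ring and bears a hydrogen.

The product `C=[C:3]1[CH:8]=C[C:2](C)=[C:6]1C` is a five-membered ring with the methylene now outside it on C3. To get there, C8-C3 forms and C2-C8 breaks. C2-C6 rises to a double bond, and C6-C3 drops to a single bond. The reacting atoms C2, C6, C3 and C8 make a ring of four atoms at the transition state.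

How high is the climb, and what does it come to in time? For the bookkeeping, the level is ωB97M-V/def2-TZVP//B3LYP-D3(BJ)/def2-SVP in the gas phase and the energies are given in free energy (low modes after Grimme, 1 M), unless something else is named; a barrier is counted from the minimum at the reactant end of the path. The calculation finds a barrier in free energy (low modes after Grimme, 1 M) above the minimum at the reactant end of the path at ωB97M-V/def2-TZVP//B3LYP-D3(BJ)/def2-SVP in the gas phase that comes to 40.2 kcal/mol.

Definitions, so I stop mixing them up. The rate constant is what transition state theory gives for a free-energy barrier at one stated temperature, for the gas phase. The half-life is the time after which half of the starting molecules are left at that rate constant.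

Going over the barrier then has an Eyring rate constant of 4.3 x 10^-10 s-1 at 393 K (120 °C), from the free energy (low modes after Grimme, 1 M) barrier carried to that temperature. That rate constant yields a half-life of 51.7 y at 393 K (120 °C), from the free energy (low modes after Grimme, 1 M) barrier carried to that temperature. Such a time is longer than a working life. Caution before quoting either figure. None of these times is sharper than the barrier behind it, and a barrier at this level may be off by 3 to 5 kcal/mol, which at room temperature is a factor of about 160 to 4,600 in rate.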